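`OC[c:9]1[n:2][n:4][cH:11][n:10][n:7]1.C[C:1]#[CH:5]>>C[C:1]1=[CH:5][C@:9]2(CO)[N:2]=[N:4][C@H:11]1[N:10]=[N:7]2`

`Br[c:9]1[n:2][n:4][cH:11][n:10][n:7]1.C[C:1]#[CH:5]>>C[C:1]1=[CH:5][C@:9]2(Br)[N:2]=[N:4][C@H:11]1[N:10]=[N:7]2`

Read from left to right, both reactions drawn here are of one class: each is a Diels-Alder reaction of an azine with an alkyne.

One change separates the two structures: the hydroxymethyl member has a hydroxymethyl group on C9, and the bromo member has a bromine atom there. Note to self: this group stands directly on a reacting atom, and C9 gains a bond in the reaction. The azine in each member is a six-membered ring of four nitrogens and two carbons. C9 sits between N2 and N7, C11 sits between N4 and N10, and the two carbons face each other across the ring. C11 carries a hydrogen and keeps it in the product. The partner is the same alkyne for both members: C1 bears a methyl group and C5 bears a hydrogen. Two bonds form, C9-C5 and C11-C1, and no bond breaks as drawn. C5-C1 is drawn triple in the alkyne and double in the product. Around the ring, C9-N2, C9-N7, N4-C11 and N10-C11 drop to single bonds, while N2-N4 and N7-N10 rise to double bonds. Each product is a bridged bicycle with bridgeheads C9 and C11, joined by three two-atom bridges: N2-N4, N7-N10 and C5-C1. The varied group remains on bridgehead C9, and the methyl group remains on C1, next to bridgehead C11.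

A barrier means, for both members, the height above the separated molecules; the level and the medium stay the same throughout: B3LYP-D3(BJ)/def2-SVP, in the gas phase; no structure is optimised anew for the other kind of energy: geometries and harmonic frequencies are those of B3LYP-D3(BJ)/def2-SVP; gaps of 1.0 kcal/mol or less are left uncalled; zero-point-corrected means that the zero-point energy of the harmonic vibrations is added to the electronic energy.

In electronic energy one finds a barrier of 10.7 kcal/mol for the hydroxymethyl member and of 13.5 kcal/mol for the bromo member, a gap of 2.8 kcal/mol with the hydroxymethyl member as the lower.

The barriers in the zero-point-corrected energy are 12.4 kcal/mol for the hydroxymethyl member and 14.7 kcal/mol for the bromo member: the two lie 2.3 kcal/mol apart, and the hydroxymethyl member has the lower barrier.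

The barriers move by +1.7 kcal/mol for the hydroxymethyl member and by +1.2 kcal/mol for the bromo member between electronic energy and the zero-point-corrected energy; the gap, the bromo member's barrier less the hydroxymethyl member's, goes from +2.8 kcal/mol to +2.3 kcal/mol: a move of 0.5 kcal/mol.

Over 50 counted pairs, made of 50 reactions of this class, the same change of the kind of energy moves a barrier by 1.2 kcal/mol in the median and a pair's gap by 0.1 kcal/mol, sizes without sign; eight of ten gaps move by 0.3 kcal/mol or less; where the gap is called in electronic energy, in 22 pairs, the order holds in the zero-point-corrected energy in 22, turns in none and is too close to call in none; this pair is one of those counted.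

Where a further pair of the class comes in, the gap in electronic energy stands for the gap in the zero-point-corrected energy, give or take 0.3 kcal/mol in eight cases of ten; the barriers themselves move at least twice as far: 1.2 kcal/mol in the median against 0.1 kcal/mol; none of these numbers says how accurate the harmonic treatment is.

Here the gap moves by 0.5 kcal/mol, which is beyond the allowance of 0.3 kcal/mol; the hydroxymethyl member has the lower barrier in electronic energy and in the zero-point-corrected energy alike: the order holds.

How often such an estimate holds was counted on some computed cases of the class; for further cases it may hold less often.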